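`Fc1c(F)c(F)c(/[CH:8]=[CH:7]\[CH2:4][O:9][C:2](C(F)(F)F)=[NH:5])c(F)c1F`

What changes in this molecule, and what can its barrier tell me about a next step of the same class?

Start with the bonds the drawing demands: N5-C8 has to be made and O9-C4 has to be broken, in the reaction `Fc1c(F)c(F)c(/[CH:8]=[CH:7]\[CH2:4][O:9][C:2](C(F)(F)F)=[NH:5])c(F)c1F>>Fc1c(F)c(F)c([C@H:8]([NH:5][C:2](C(F)(F)F)=[O:9])[CH:7]=[CH2:4])c(F)c1F`. As drawn, from left to right, this step is a [3,3]-sigmatropic rearrangement of an allylic imidate to an amide (the Overman type).

Now go through the reactant along its chain. C4 is a methylene carbon that carries O9 and is joined to C7. C7 is double-bonded to C8, and C8 carries a pentafluorophenyl group and one hydrogen. Across that double bond, C4 and the pentafluorophenyl group stand cis as drawn. O9 links C4 to C2. C2 carries a trifluoromethyl group and has a double bond to N5, and N5 bears one hydrogen. The chain therefore runs N5, C2, O9, C4, C7, C8, and its two ends, N5 and C8, share no bond in the reactant. At the saddle point the calculation has the reacting atoms in a ring of six atoms, in the chair shape.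

In the product `[CH2:4]=[CH:7][C@@H:8]([NH:5][C:2](=[O:9])C(F)(F)F)c1c(F)c(F)c(F)c(F)c1F`, C2-O9 rises to a double bond and N5-C2 drops to a single bond. C2 is now the carbonyl carbon of an amide, still carrying the trifluoromethyl group. C4-C7 rises to a double bond and C7-C8 drops to a single bond. C8 is now a stereocentre bearing N5, the pentafluorophenyl group, one hydrogen and a vinyl group made of C7 and C4.

Electronic energies in the gas phase, barriers from the reactant at its lowest located minimum; both levels on geometries from B3LYP-D3(BJ)/def2-SVP. At M06-2X/def2-TZVP this step's barrier is 43.9 kcal/mol, at ωB97M-V/def2-TZVP 41.4 kcal/mol: a move by -2.5 kcal/mol. For that change the class's median is -2.1 kcal/mol over 211 steps computed alike; eight of ten lie between -3.0 kcal/mol and -1.3 kcal/mol; this step lies inside that span. Add the class's median to a barrier at M06-2X/def2-TZVP: in eight of ten or more of these steps the sum lay within 0.9 kcal/mol of the barrier at ωB97M-V/def2-TZVP; on a next step of the class allow for as much. This step's own barriers, 43.9 kcal/mol at M06-2X/def2-TZVP and 41.4 kcal/mol at ωB97M-V/def2-TZVP, differ by 2.5 kcal/mol; once the median is added the distance is 0.4 kcal/mol (the sum: 41.8 kcal/mol): within the allowance. This step is itself among the 211 steps counted.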